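`FC(F)(F)Oc1ccccc1[C:4]1=[CH:6][C:2](=[O:10])[C:9](=[O:3])[O:7]1`

The reactant is a five-membered ring of four carbons and one oxygen. Two carbonyl groups stand next to each other in it: C2 carries O10 and C9 carries O3. O7 links C9 to C4, and C4 bears an aryl ring with a trifluoromethoxy group in the ortho position. C6 carries one hydrogen and lies between C4 and C2. The reaction as drawn is `FC(F)(F)Oc1ccccc1[C:4]1=[CH:6][C:2](=[O:10])[C:9](=[O:3])[O:7]1>>FC(F)(F)Oc1ccccc1[C:4]([CH:6]=[C:2]=[O:10])=[O:7].[C-:9]#[O+:3]`. The step drawn here, read from left to right, is a loss of carbon monoxide from a furan-2,3-dione to an alpha-oxoketene. Two bonds break, O7-C9 and C9-C2, and C9 leaves with O3 as carbon monoxide. In the open chain, C6-C4 drops to a single bond, C2-C6 rises to a double bond and O7-C4 rises to a double bond, while in the carbon monoxide C9-O3 rises to a triple bond.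

From the structures, the forecaster reasoned that the aryl group on C4 would stabilize the emerging ketone. The ortho trifluoromethoxy group was expected to stay electronically mild. The forecaster pictured a push-pull transition state in which O10 would accept electron density and O7 would donate it. Such a push and pull should ease the climb. For the overall balance, the forecaster reasoned that carbon monoxide would be a stable leaving fragment. It judged that the strong bonding in that fragment should offset the loss of two sigma bonds. The reactive oxoketene should still leave the step uphill in electronic energy.

For the energies that follow, energies are given in electronic energy at ωB97M-V/def2-TZVP//B3LYP-D3(BJ)/def2-SVP in the gas phase, unless something else is named, and a barrier is counted from the reactant at its lowest located minimum. The calculation gives a 27.9 kcal/mol barrier in electronic energy above the reactant at its lowest located minimum at ωB97M-V/def2-TZVP//B3LYP-D3(BJ)/def2-SVP in the gas phase. The blind forecast of 30.0 kcal/mol for the barrier in electronic energy above the reactant at its lowest located minimum at ωB97M-V/def2-TZVP//B3LYP-D3(BJ)/def2-SVP in the gas phase was 2.1 kcal/mol too high. A second starting point is the end of the path itself, which gives a 28.3 kcal/mol barrier in electronic energy above the minimum at the reactant end of the path at ωB97M-V/def2-TZVP//B3LYP-D3(BJ)/def2-SVP in the gas phase.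

The level of theory comes next. On the geometries optimised at B3LYP-D3(BJ)/def2-SVP, the saddle point's and those of the minima on both sides, the barrier in electronic energy above the reactant at its lowest located minimum in the gas phase comes to 28.8 kcal/mol at B3LYP-D3(BJ)/def2-SVP, 25.3 kcal/mol at B3LYP-D3(BJ)/def2-TZVP, 28.1 kcal/mol at M06-2X/6-311+G(d,p), 35.1 kcal/mol at PBE0-D3(BJ)/def2-SVP and 27.9 kcal/mol at ωB97M-V/def2-TZVP. Set against the geometries' own level, going from B3LYP-D3(BJ)/def2-SVP to B3LYP-D3(BJ)/def2-TZVP//B3LYP-D3(BJ)/def2-SVP, in electronic energy in the gas phase, lowers the barrier, counted from the reactant at its lowest located minimum, by 3.5 kcal/mol. In the same comparison, going from B3LYP-D3(BJ)/def2-SVP to M06-2X/6-311+G(d,p)//B3LYP-D3(BJ)/def2-SVP, in electronic energy in the gas phase, moves the barrier, counted from the reactant at its lowest located minimum, by 0.7 kcal/mol, which counts as about the same. Likewise, going from B3LYP-D3(BJ)/def2-SVP to PBE0-D3(BJ)/def2-SVP//B3LYP-D3(BJ)/def2-SVP, in electronic energy in the gas phase, raises the barrier, counted from the reactant at its lowest located minimum, by 6.3 kcal/mol.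

The step leads to carbon monoxide and the open ketene. The path closes with a reaction energy of 11.2 kcal/mol in electronic energy between the minima at the two ends of the path at ωB97M-V/def2-TZVP//B3LYP-D3(BJ)/def2-SVP in the gas phase. The geometries' own level gives a reaction energy of 18.3 kcal/mol in electronic energy between the minima at the two ends of the path at B3LYP-D3(BJ)/def2-SVP in the gas phase. The separated molecules give a reaction energy of 13.2 kcal/mol in electronic energy between the separate, relaxed molecules of the two sides at ωB97M-V/def2-TZVP//B3LYP-D3(BJ)/def2-SVP in the gas phase. The blind forecast of 8.0 kcal/mol for the reaction energy in electronic energy between the separate, relaxed molecules of the two sides at ωB97M-V/def2-TZVP//B3LYP-D3(BJ)/def2-SVP in the gas phase was 5.2 kcal/mol too low.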